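`C[C:5](=[O:6])/[CH:7]=[CH:4]\[O:8][C:3](=O)C1CCCC1>>C/[C:5]([O:6][C:3](=O)C1CCCC1)=[CH:7]/[CH:4]=[O:8]`

`CC(=O)c1ccc([C:3](=O)[O:8]/[CH:4]=[CH:7]\[C:5](C)=[O:6])cc1>>CC(=O)c1ccc([C:3](=O)[O:6]/[C:5](C)=[CH:7]\[CH:4]=[O:8])cc1`

Read from left to right, both reactions drawn here are of one class: each is a 1,5-shift of an acyl group between the two oxygens of an enol ester of a 1,3-dicarbonyl compound.

What stays the same in both reactions is the reacting chain. In the cyclopentyl member and in the 4-acetylphenyl member alike, the reactant has a ketone carbon C5 that bears a methyl group and is double-bonded to O6. C5 is singly bonded to C7, C7 and C4 share a double bond and each carries one hydrogen, and O8 on C4 joins the chain to the acyl carbon C3. In each reaction, O6-C3 forms and O8-C3 breaks. In the same step, C5-C7 rises to a double bond and C4-O8 rises to a double bond, while O6-C5 drops to a single bond and C7-C4 drops to a single bond. The one group that is changed is the substituent on C3, the carbon shared by the bond that forms and the bond that breaks. The group therefore sits directly on an atom that gains one bond and loses another. The cyclopentyl group is a saturated ring of five carbon atoms. The 4-acetylphenyl group is a benzene ring with an acetyl group opposite its point of attachment, and that acetyl group keeps its bonds as drawn. The products are enol esters with an aldehyde end: C4 and O8 form the aldehyde group, and O6 on C5 holds the acyl group.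

No lower barrier is named where the two lie within 1.0 kcal/mol; one set of geometries, from the gas phase, serves both media; the zero of both barriers is the reactant at its lowest located minimum; every barrier below is an electronic energy at B3LYP-D3(BJ)/def2-SVP. The barriers in the gas phase are 14.8 kcal/mol for the cyclopentyl member and 18.9 kcal/mol for the 4-acetylphenyl member; between the two lies a gap of 4.1 kcal/mol, the cyclopentyl member being the lower. In a conductor-like polarizable continuum model of acetonitrile, the cyclopentyl member has a barrier of 15.7 kcal/mol and the 4-acetylphenyl member one of 18.4 kcal/mol; the gap is 2.7 kcal/mol, and the lower barrier is the cyclopentyl member's. The cyclopentyl member's barrier moves by +0.9 kcal/mol from the gas phase to the conductor-like model of acetonitrile, the 4-acetylphenyl member's by -0.5 kcal/mol; the gap, the 4-acetylphenyl member's barrier less the cyclopentyl member's, goes from +4.1 kcal/mol to +2.7 kcal/mol: a move of 1.4 kcal/mol. For the 311 pairs counted in this class, which 235 reactions make up, by size, the median move is 0.5 kcal/mol for a barrier and 0.3 kcal/mol for a gap, and eight gaps of ten move by 0.8 kcal/mol or less; the order that is called in the gas phase, in 175 pairs, stands in the conductor-like model of acetonitrile in 149, is turned round in none and is too close to call in 26; this pair is one of those counted. As for a further pair of this class, the gap in the conductor-like model of acetonitrile is usually found within 0.8 kcal/mol of the gap in the gas phase; the barriers themselves move somewhat further: 0.5 kcal/mol in the median against 0.3 kcal/mol, less than twice as far; these numbers are on the change of medium alone, not on how true the continuum model is. For this pair the gap's move is 1.4 kcal/mol: beyond the 0.8 kcal/mol that covers eight cases of ten; the pair's order holds: the cyclopentyl member has the lower barrier in the gas phase and in the conductor-like model of acetonitrile.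

How often such an estimate holds was counted on some computed cases of the class; for further cases it may hold less often.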